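In `FC(F)(F)O[C@H:6]([CH:1]=[CH2:4])[O:2][C:9]#[N:7]>>FC(F)(F)O/[CH:6]=[CH:1]\[CH2:4][N:7]=[C:9]=[O:2]`, the bond N7-C4 has to be made and the bond O2-C6 has to be broken. The step drawn here, read from left to right, is a [3,3]-sigmatropic rearrangement of an allylic cyanate or thiocyanate to an isocyanate or isothiocyanate. The reactant is built on a chain of three carbon atoms, C6, C1 and C4. C6 is a stereocentre as drawn: it carries one hydrogen, O2, and the oxygen of a trifluoromethoxy group, and its fourth bond goes to C1. That group's carbon bears three fluorine atoms and is joined to C6 only through its oxygen. C1 bears one hydrogen and is double-bonded to C4, a terminal methylene carbon with two hydrogens. O2 belongs to the cyanate group: it has one single bond to C6 and one to C9, and C9 carries a triple bond to N7, the terminal atom of that group. At the saddle point the reacting atoms form a ring of six atoms: O2, C9, N7, C4, C1 and C6. The trifluoromethoxy group stands outside that ring and stays on C6. The product is an isomer of the reactant: no atom enters or leaves. C1-C4 drops to a single bond and C6-C1 rises to a double bond, drawn with the trifluoromethoxy group on C6 and C4 on C1 on the same side. C9-O2 rises to a double bond and N7-C9 passes from a triple to a double bond, so the new group is an isocyanate whose nitrogen N7 is bonded to C4. C6 now bears one hydrogen and is no longer a stereocentre. Electronic energies in the gas phase, barriers from the reactant at its lowest located minimum; both levels on geometries from B3LYP-D3(BJ)/def2-SVP. At B3LYP/def2-SVP this step's barrier is 16.2 kcal/mol, at B3LYP-D3(BJ)/def2-SVP 14.5 kcal/mol: a move by -1.7 kcal/mol. Eight of ten of the 165 steps of its class computed alike show a move between -2.7 kcal/mol and -0.8 kcal/mol, with a median of -1.8 kcal/mol: this step lies inside that span. Add the class's median to a barrier at B3LYP/def2-SVP: in eight of ten or more of these steps the sum lay within 1.0 kcal/mol of the barrier at B3LYP-D3(BJ)/def2-SVP; on a next step of the class allow for as much. For this step the sum is 14.4 kcal/mol and the barrier at B3LYP-D3(BJ)/def2-SVP 14.5 kcal/mol: 0.1 kcal/mol apart, within the allowance; taken as it is, the barrier at B3LYP/def2-SVP misses that at B3LYP-D3(BJ)/def2-SVP by 1.7 kcal/mol; this step is itself among the 165 steps counted.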